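The case turns on the groups at the ends of two small reacting units. In the azide `CC[N:9]=[N+:3]=[N-:7]`, the ethyl group sits on N9, N3 stands in the middle of the chain with a formal positive charge, and N7 at the terminus carries a formal negative charge and no substituent. In the alkyne `COC(=O)C[C:1]#[C:8]C`, the triple bond joins C1 and C8. A methyl group sits on C8, and C1 carries a methylene group that links it to the ester group. Each alkyne carbon thus bears a saturated carbon, and the ester group stands one carbon away from C1.

A ring closure between these partners must join the two azide termini to the two alkyne carbons, and there are two orientations in which this can happen. Path 1 is drawn as `CC[N:9]=[N+:3]=[N-:7].COC(=O)C[C:1]#[C:8]C>>CC[n:9]1[n:3][n:7][c:1](CC(=O)OC)[c:8]1C`: N9-C8 and N7-C1 form, and the product is `CCn1nnc(CC(=O)OC)c1C`. Path 2 is drawn as `CC[N:9]=[N+:3]=[N-:7].COC(=O)C[C:1]#[C:8]C>>CC[n:9]1[n:3][n:7][c:8](C)[c:1]1CC(=O)OC`: N9-C1 and N7-C8 form, and the product is `CC[n:9]1[n:3][n:7][c:8](C)[c:1]1CC(=O)OC`. The same five atoms, N9, N3, N7, C1 and C8, make up the ring of either product, and the two products are isomers. They differ in what stands next to the ethyl-bearing N9: the methyl group on C8 in the product of path 1, and the ester-bearing methylene on C1 in the product of path 2. The open question is how the two orientations compare in energy.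

The forecaster reasoned that the ester group would act on C1 only as a mild withdrawer and would leave C1 slightly more electron poor than C8, a ranking that is probably mistaken, since such a group tends to leave the far carbon, C8, the more electron poor. The forecaster mistook the bare N7 for the more nucleophilic end of the azide, which is in fact the ethyl-bearing N9, and so thought that N7 would lean toward C1. The forecaster argued that N9 would approach C8 with its methyl group more readily than C1 with its ester-bearing methylene. The forecaster judged that both effects would be small. The forecaster expected that path 1 would have the lower barrier and that the gap between the two transition states would be slight.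

The setting, unless another is named: electronic energy, ωB97M-V/def2-TZVP//B3LYP-D3(BJ)/def2-SVP, the gas phase; a barrier is measured from the separated molecules. The blind forecast that path 1 would have the lower barrier does not hold: the barrier in electronic energy above the separated molecules at ωB97M-V/def2-TZVP//B3LYP-D3(BJ)/def2-SVP in the gas phase on path 1, 20.0 kcal/mol, is higher than that on path 2, 18.9 kcal/mol. On the size of the gap, the blind forecast of 1.2 kcal/mol for the gap by which path 1 would lie below the other, both barriers taken in electronic energy above the separated molecules at ωB97M-V/def2-TZVP//B3LYP-D3(BJ)/def2-SVP in the gas phase, came out 2.3 kcal/mol too large. Path 2 is favoured over path 1, of the paths computed, and the barrier in electronic energy above the separated molecules at ωB97M-V/def2-TZVP//B3LYP-D3(BJ)/def2-SVP in the gas phase of path 1 lies 1.1 kcal/mol above that of path 2.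

What do the two saddle points look like? Both hold the reacting atoms in a ring of five atoms. The bond orders are of Wiberg's kind, in the IAO basis, at B3LYP-D3(BJ)/def2-SVP.

On path 1 the forming bonds are N9-C8 and N7-C1. N7-C1 at the transition state of path 1, 2.19 Å, is shorter than N9-C8, 2.24 Å. In bond-order terms, N9-C8 has covered 20% of the way to its product bond order at the transition state of path 1, and N7-C1 has covered 21% of the way to its product bond order. By that measure, at the transition state of path 1, N7-C1 and N9-C8 are about equally far along.

Path 2 joins N9 to C1 and N7 to C8. Here N9-C1 at the transition state of path 2, 2.22 Å, is longer than N7-C8, 2.15 Å. For the bond orders at this saddle point, N9-C1 has covered 21% of the way to its product bond order at the transition state of path 2, and N7-C8 has covered 23% of the way to its product bond order. On the same measure, at the transition state of path 2, N7-C8 and N9-C1 are about equally far along.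

As for where the saddle points stand along their paths, the transition state is early in both paths.

The two ring products can be set side by side as well: the reaction energy in electronic energy between the separate, relaxed molecules of the two sides at ωB97M-V/def2-TZVP//B3LYP-D3(BJ)/def2-SVP in the gas phase on path 1, -77.1 kcal/mol, is lower than that on path 2, -75.5 kcal/mol. One further pair of barriers remains to be read, from the method that supplied the geometries: the barrier in electronic energy above the separated molecules at B3LYP-D3(BJ)/def2-SVP in the gas phase on path 1, 14.4 kcal/mol, is higher than that on path 2, 12.5 kcal/mol.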